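`C/[C:3]([N:9]=[N+:6]=[N-:5])=[N:7]\C1CCCC1`

A methyl group sits on C3 and a cyclopentyl ring on N7 in the step `C/[C:3]([N:9]=[N+:6]=[N-:5])=[N:7]\C1CCCC1>>C[c:3]1[n:9][n:6][n:5][n:7]1C1CCCC1`. As drawn, from left to right, this step is an azide-tetrazole ring closure. The left-hand molecule is open-chain: beyond the methyl group, C3 has a double bond to N7 and a single bond to N9, the inner end of an azide chain made up of N9, N6 and N5. As drawn, N6 bears a formal positive charge and N5, the terminal nitrogen, a formal negative charge. N7 is bonded to C3 and to one carbon of the cyclopentyl ring. The right-hand molecule is a tetrazole with no formal charges, a ring of five atoms, four of them nitrogen and one carbon. Its ring atoms, in order, are C3, N9, N6, N5 and N7. The one new bond is N7-N5, which joins the terminal nitrogen of the azide chain to the nitrogen bearing the cyclopentyl ring and closes the ring. No bond between labelled atoms is gone. With the ring written in alternating single and double bonds, C3-N9 rises to a double bond and N7-C3 drops to a single bond, as does N9-N6. Only the level of the energy changes: the geometries are those of B3LYP-D3(BJ)/def2-SVP; electronic energies in the gas phase are used throughout; by reaction energy is meant the difference between the reactant and the product, each at its lowest located minimum. This step's reaction energy is -20.7 kcal/mol at M06-2X/def2-TZVP and -23.2 kcal/mol at ωB97M-V/def2-TZVP, a shift of -2.5 kcal/mol. Within the class, over 401 counted steps, shifts run from -2.9 kcal/mol to -2.2 kcal/mol in eight cases of ten, with a median of -2.4 kcal/mol; this step is among those counted and lies inside that span. For a further step in this class, take 2.4 kcal/mol off its reaction energy at M06-2X/def2-TZVP to estimate the one at ωB97M-V/def2-TZVP; the margin is 0.5 kcal/mol, as far as that span reaches from the median; that margin is on the change of level alone. For this step the rule yields -20.7 kcal/mol less 2.4 kcal/mol, that is -23.1 kcal/mol; the calculation at ωB97M-V/def2-TZVP has -23.2 kcal/mol; 0.1 kcal/mol apart, inside the margin.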